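Notes to self on this step, reading the structures before anything else. Take the azomethine imine `C[N+:9](=[CH2:6])[N-:2]C(=O)C(F)(F)F`. N2 carries the trifluoroacetyl group and the formal negative charge. N9 next to it carries a methyl group and the formal positive charge, and N9 is double-bonded to C6, a methylene end with no substituent. The alkene partner is `O=C[CH:3]=[CH2:8]`: C3 bears the formyl group, and C8 is its methylene end. As drawn, the two give `C[N:9]1[CH2:6][CH2:8][C@H:3](C=O)[N:2]1C(=O)C(F)(F)F`.

As drawn, from left to right, this step is a 1,3-dipolar cycloaddition of an azomethine imine to an alkene.

Reading the drawing across: C6-C8 forms and N2-C3 forms. C6-N9 drops to a single bond, and C8-C3 drops to a single bond. The two nitrogens stay bonded to each other throughout the drawing. The product is neutral and holds a five-membered ring, with the methyl group, the trifluoroacetyl group and the formyl group all still in place on it. C3 is drawn as a stereocentre there.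

What follows is electronic energy at B3LYP-D3(BJ)/def2-SVP in the gas phase, with each barrier counted from the complex of the two partners, wherever nothing else is named. By bond order is meant the Wiberg bond order in the IAO basis, by charge the IAO charge.

The atoms to watch are C6, C8, N2 and C3: the point at 3% of the stretch of the path in which the bonds change has an electronic energy at B3LYP-D3(BJ)/def2-SVP in the gas phase of 2.5 kcal/mol above the complex of the two partners, with 2.65 Å for C6-C8 (bond order 0.09), 2.64 Å for N2-C3 (0.06).

Where, on the way to C6-C8 and N2-C3, does the transition state lie? The transition state is reached at 34% of the stretch of the path in which the bonds change. The shape there is exo, and s-cis for the carbonyl group on C3. For forming C6-C8 and N2-C3, the climb comes out as a 6.7 kcal/mol barrier above the complex of the two partners, in electronic energy at B3LYP-D3(BJ)/def2-SVP in the gas phase. Beside it, for the same C6-C8 and N2-C3, stands an 11.3 kcal/mol barrier above the complex of the two partners, in electronic energy at ωB97M-V/def2-TZVP//B3LYP-D3(BJ)/def2-SVP in the gas phase.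

How far have C6-C8, N2-C3 and the other changing bonds come at that transition state? Judged by how far the bond changes have come at the transition state, 30% on average (under 40% early, over 60% late), the transition state is early; the per cent of the stretch says where it lies on the way, which is another measure. Which of C6-C8 and N2-C3 has come further there? At the transition state, N2-C3 is less advanced than C6-C8.

Do C6-C8 and N2-C3 change together or one after the other? Along the path N2-C3 lags behind C6-C8. The path runs in one stage. Where along the stretch does each of C6-C8 and N2-C3 reach its midpoint? C6-C8 is half changed at 38% of the stretch of the path in which the bonds change, and N2-C3 is half changed at 67% of that stretch.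

Now C6-C8 and N2-C3 again: the point at 99% of the stretch of the path in which the bonds change has an electronic energy at B3LYP-D3(BJ)/def2-SVP in the gas phase of 23.2 kcal/mol below the complex of the two partners, with 1.54 Å for C6-C8 (bond order 0.98), 1.61 Å for N2-C3 (0.87).

The point at 99% of that stretch is not the path's end: its energy stands 8.7 kcal/mol above the minimum at the product end of the path. The calculation gives a reaction energy that comes to -31.9 kcal/mol between the minima at the two ends of the path, in electronic energy at B3LYP-D3(BJ)/def2-SVP in the gas phase.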